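For the reaction `FC(F)(F)O[C:5]1=[C:10](Cl)[C:9](=[O:8])[C:6](=[O:2])[O:3]1>>[O+:2]#[C-:6].FC(F)(F)O[C:5](=[O:3])[C:10](Cl)=[C:9]=[O:8]`, which bonds change between which atoms, what do two kinds of calculation give for the barrier of this step, and what is to be allowed for on a next step of its class?

O3-C6 and C6-C9 have to be broken, and no bond has to be made between atoms that start apart: O3-C5, C6-O2 and C9-C10 are all bonds of the reactant that gain order. The step drawn here, read from left to right, is a loss of carbon monoxide from a furan-2,3-dione to an alpha-oxoketene.

The reactant holds one five-membered ring of C5, C10, C9, C6 and O3. C5 carries the trifluoromethoxy group and is joined by a double bond to C10, which bears the chlorine atom. C9 is a ring ketone carbon with O8 as its carbonyl oxygen. C6 is the neighbouring carbonyl carbon with O2, and it is bonded to the ring oxygen O3, which closes the ring at C5. C6 thus stands between C9 and O3 and bears nothing beyond O2. Both bonds that break end at C6, so C6 departs from the ring with O2 as a separate molecule.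

In carbon monoxide, C6-O2 rises to a triple bond, with a formal negative charge on C6 and a formal positive charge on O2. The second product is an open chain: O3-C5 rises to a double bond, C10-C5 drops to a single bond and C9-C10 rises to a double bond. C5 now bears O3 as a carbonyl oxygen beside the trifluoromethoxy group, C10 keeps the chlorine atom, and C9 is the ketene carbon that bears O8.

Barriers from the reactant at its lowest located minimum, in electronic energy, in the gas phase, on geometries optimised at B3LYP-D3(BJ)/def2-SVP. From B3LYP/def2-SVP to B3LYP-D3(BJ)/def2-SVP this step's barrier goes from 18.1 kcal/mol to 17.9 kcal/mol: by -0.2 kcal/mol. Over 219 steps of the class, computed alike, that change has a median of -0.5 kcal/mol; its middle eight tenths run from -1.0 kcal/mol to -0.2 kcal/mol: this step lies at the upper edge of that span. A small median move, -0.5 kcal/mol: on a next step of this class computed alike allow for 0.5 kcal/mol around the barrier at B3LYP/def2-SVP with the median added: so near the sum came to the barrier at B3LYP-D3(BJ)/def2-SVP in eight of ten or more of these steps. Tried on this step: 17.6 kcal/mol expected, 17.9 kcal/mol found at B3LYP-D3(BJ)/def2-SVP: off by 0.3 kcal/mol, inside the allowance.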